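`[CH:4]#[N+:3][S-:7].CC[CH:6]=[C:2](C)C>>CC[C@H:6]1[CH:4]=[N:3][S:7][C:2]1(C)C`

`N#CC[C:4]#[N+:3][S-:7].CC[CH:6]=[C:2](C)C>>CC[C@@H:6]1[C:4](CC#N)=[N:3][S:7][C:2]1(C)C`

The two reactions drawn here belong to one class: read from left to right, each is a 1,3-dipolar cycloaddition of a nitrile sulfide to an alkene.

Both the hydrogen member and the cyanomethyl member use the same alkene and the same reacting chain of three atoms. The alkene has an ethyl group and a hydrogen on C6, and two methyl groups on C2. The chain runs C4, N3, S7: C4-N3 is drawn as a triple bond, N3 carries a formal plus charge and S7 a formal minus charge. Two bonds form in each reaction: C4-C6 and S7-C2. C6-C2 drops to a single bond, and C4-N3 is drawn as a double bond in the product. No bond is drawn as breaking; every atom stays joined to its old neighbours. The one change is the group on C4. In the hydrogen member C4 carries a plain hydrogen. In the cyanomethyl member C4 carries a methylene carbon that bears a cyano group. That group sits directly on an atom that gains a bond. Each product is a five-membered ring with sulfur and nitrogen bonded to each other. Around the ring, the ethyl group stays on C6, the two methyl groups on C2, and the hydrogen or the cyanomethyl group on C4.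

The numbers compared are electronic energies in the gas phase; both members' barriers are counted from the separated molecules; gaps of 1.0 kcal/mol or less are left uncalled; both levels are asked on one set of geometries, optimised at B3LYP-D3(BJ)/def2-SVP.

At B3LYP/def2-SVP the calculation gives 15.1 kcal/mol for the hydrogen member and 14.3 kcal/mol for the cyanomethyl member; at 0.8 kcal/mol apart the two are too close to call.

At B3LYP-D3(BJ)/def2-SVP one finds a barrier of 6.7 kcal/mol for the hydrogen member and of 3.6 kcal/mol for the cyanomethyl member: the cyanomethyl member has the lower one, by 3.1 kcal/mol.

Between B3LYP/def2-SVP and B3LYP-D3(BJ)/def2-SVP the two barriers move by -8.4 kcal/mol (the hydrogen member) and -10.7 kcal/mol (the cyanomethyl member); the cyanomethyl member's barrier less the hydrogen member's makes a gap of -0.8 kcal/mol before the change and of -3.1 kcal/mol after, a move of 2.3 kcal/mol.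

Among 522 counted pairs that 364 reactions of the class form, the sizes of the moves have these medians: 9.3 kcal/mol for a barrier, 0.6 kcal/mol for a gap; for eight of ten gaps the move is 1.8 kcal/mol or less; of the 317 pairs whose gap is called at B3LYP/def2-SVP, the order is kept at B3LYP-D3(BJ)/def2-SVP by 227, turned round by 8 and too close to call for 82; this pair is one of those counted.

When a further pair of the class is taken up, carry the gap over from B3LYP/def2-SVP to B3LYP-D3(BJ)/def2-SVP unchanged and allow 1.8 kcal/mol, which covers eight cases of ten; a barrier by itself moves by 9.3 kcal/mol in the median, at least twice as far as a gap (0.6 kcal/mol); the 1.8 kcal/mol comes from the spread of the gaps' moves and holds nothing of the error of either level.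

Here the gap moves by 2.3 kcal/mol and so lies beyond the 1.8 kcal/mol that eight of ten keep; and an order that cannot be called at B3LYP/def2-SVP is called at B3LYP-D3(BJ)/def2-SVP: the lower barrier is the cyanomethyl member's.

How often such an estimate holds was counted on some computed cases of the class; for further cases it may hold less often.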